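Which bonds have to be made and broken in `C[N+:1](=[CH2:4])[CH-:10][C:7](C1OCCO1)=[C:5](C)[CH3:8]>>C[N:1]([CH3:4])/[CH:10]=[C:7](/C1OCCO1)[C:5](C)=[CH2:8]`?

As drawn, from left to right, this step is a [1,6] shift of hydrogen from a methyl group, cis to the dipole on the far carbon of the vinyl group, to the methylene end of a vinyl azomethine ylide, giving an N-methyl-1-aminodiene. The bond H8-C4 forms and the bond H8-C8 breaks: H8 passes from C8 to C4.

What is the molecule on the left? Nitrogen N1 bears a formal positive charge, a methyl group, the methylene carbon C4 and the carbon C10. C10 carries one hydrogen and a formal negative charge. Its neighbour C7 carries a dioxolane ring and is doubly bonded to C5. The dioxolane is a five-membered ring with two oxygen atoms, joined through the carbon between them. C5 carries two methyl groups, and C8 is one of these.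

What is the molecule on the right? It carries no formal charge. N1 bears two methyl groups, and C4, with the former H8 on it, is one of them. The four carbons C10, C7, C5 and C8 make up the diene chain, with N1 on C10 at one end and C8, now a methylene carbon, at the other.

Which other bonds change in the drawing? N1-C4 drops to a single bond, and C5-C7 drops to a single bond. C7-C10 rises to a double bond, and C8-C5 rises to a double bond.

A reaction energy is the difference between the reactant and the product, each at its lowest located minimum; all energies are electronic energies in the gas phase; the two levels differ in how the energy is computed, not in the structures: the geometries are those of B3LYP-D3(BJ)/def2-SVP. This step's reaction energy is -23.6 kcal/mol at B3LYP-D3(BJ)/def2-SVP and -26.8 kcal/mol at ωB97M-V/def2-TZVP, a shift of -3.2 kcal/mol. Over 127 counted steps of this class, the same change of level shifts the reaction energy by -4.5 kcal/mol in the median, by -5.7 kcal/mol to -3.3 kcal/mol in eight of ten; among those counted, this step lies over that span. On a further step of the class, take 4.5 kcal/mol off the value at B3LYP-D3(BJ)/def2-SVP, and the result estimates that step's reaction energy at ωB97M-V/def2-TZVP, with a margin of 1.2 kcal/mol, that span's farthest reach from its median; what the margin covers is the shift's spread among the counted steps, not the error of either level. For this step the rule yields -23.6 kcal/mol less 4.5 kcal/mol, that is -28.1 kcal/mol; the calculation at ωB97M-V/def2-TZVP has -26.8 kcal/mol, a gap of 1.3 kcal/mol, outside the margin; if the 4.5 kcal/mol is left out, the gap comes to 3.2 kcal/mol.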